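Bonds to account for in `C[C:7]#[C:4]C.Clc1cccc([S:5][OH:1])c1>>C/[CH:7]=[C:4](\C)[S@@:5](c1cccc(Cl)c1)=[O:1]`: C7-H1 and C4-S5 form, O1-H1 breaks. As drawn, from left to right, this step is a syn addition of a sulfenic acid to an alkyne over five centres, giving the vinyl sulfoxide. Partner A is `C[C:7]#[C:4]C`, which bears C4 and C7, and partner B is `[OH:1][S:5]c1cccc(Cl)c1`, which bears O1, H1 and S5.

Reading the drawing: C4 and C7 are the two ends of the triple bond, and each carries one methyl group. S5 carries O1 and an aryl ring with a chlorine meta to sulfur. H1 sits on O1 on the left and on C7 on the right, and S5 ends up bonded to C4. The link between C4 and C7 is drawn triple on the left and double on the right, and the link between S5 and O1 is drawn single on the left and double on the right. So one hydrogen has to cross from oxygen to carbon while sulfur reaches the other alkyne carbon, all in the same step.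

Note to self on the bond counting: by bond order is meant the Wiberg bond order in the IAO basis, by charge the IAO charge, at B3LYP-D3(BJ)/def2-SVP.

Open questions. What do the three bonds look like at the saddle point? Does the hydrogen leave O1 and arrive at C7 as one motion? Where does the carbon-sulfur bond stand meanwhile? Which partner gives electrons? What does bending each partner cost, and how high is the climb?

The optimised saddle point has lengths of 1.36 Å for C7-H1 and 2.46 Å for C4-S5 and 1.23 Å for O1-H1 at the transition state and a single imaginary frequency of 1163i cm-1. For scale, the reactant side has O1-H1 at 0.98 Å at the reactant end of the path. On the product side the structure has C7-H1 at 1.10 Å at the product end of the path and C4-S5 at 1.84 Å.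

Now the hydrogen in transit. O1-H1 has made 45% of its change in bond order at the transition state, and C7-H1 has made 44% of its change in bond order. O1-H1 and C7-H1 are about equally far along at the transition state, and along the path O1-H1 and C7-H1 change together.

Next, the sulfur side. The bond order of C4-S5 at the transition state, 0.32, is smaller than that of C7-H1, 0.42, and C4-S5 has made 38% of its change in bond order at the transition state. Between the two alkyne carbons the saddle point has a bond order of 2.28 for C7-C4.

Where does that place the saddle point overall? On average the three forming and breaking bonds stand at 43% of their change in bond order, and this is a central transition state. Along the path the bonds change in one stage, with a synchronicity of 0.95 at the transition state.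

What moves in the imaginary mode? O1-H1 makes up 50% of the stretching of the three forming and breaking bonds in the imaginary mode, and C7-H1 makes up 49% of the stretching of the three forming and breaking bonds in the imaginary mode. C4-S5 makes up 0% of the stretching of the three forming and breaking bonds in the imaginary mode.

Electron flow: partner B has given up 0.05 e of charge at the transition state, and partner A has taken up 0.05 e of charge at the transition state.

Energies now, with the convention written down once: unless something else is named, barriers are counted from the separated molecules and given in electronic energy with zero-point energy, in the gas phase, at ωB97M-V/def2-TZVP//B3LYP-D3(BJ)/def2-SVP. For the climb, the calculation has a barrier that comes to 14.5 kcal/mol in electronic energy with zero-point energy above the separated molecules at ωB97M-V/def2-TZVP//B3LYP-D3(BJ)/def2-SVP in the gas phase.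

What about the bending? The electronic distortion energy of partner B at B3LYP-D3(BJ)/def2-SVP in the gas phase, 27.2 kcal/mol, is larger than that of partner A, 18.7 kcal/mol. The 18.7 kcal/mol of electronic energy to distort partner A, the 27.2 kcal/mol of electronic energy to distort partner B and the electronic interaction energy of -35.9 kcal/mol between them add up to the barrier of 10.0 kcal/mol in electronic energy above the separated molecules at B3LYP-D3(BJ)/def2-SVP in the gas phase.

Where does the step end? For the vinyl sulfoxide, the calculation has a reaction energy that comes to -24.4 kcal/mol in electronic energy with zero-point energy between the separate, relaxed molecules of the two sides at ωB97M-V/def2-TZVP//B3LYP-D3(BJ)/def2-SVP in the gas phase.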